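`C[C:8]#[CH:4].CCC[S:1][OH:2]`

On the alkyne, the terminal carbon C4 carries one hydrogen and the inner carbon C8 carries a methyl group. On the other partner, S1 carries a propyl group and is joined to O2, and O2 carries the hydrogen H2. The reaction as drawn is `C[C:8]#[CH:4].CCC[S:1][OH:2]>>CCC[S@@:1](/[CH:4]=[CH:8]/C)=[O:2]`. The step drawn here, read from left to right, is a syn addition of a sulfenic acid to an alkyne over five centres, giving the vinyl sulfoxide. Reading the two sides against each other, the C4-S1 bond and the C8-H2 bond form, and the O2-H2 bond breaks. In the product, S1 bears the propyl group, O2 and C4, while C8 bears the methyl group and the former H2.

The saddle point and the minima on both sides of it were optimised at B3LYP-D3(BJ)/def2-SVP, and every other level here is a single point on those geometries. How high is the barrier at the level of the geometry? What do the other levels give for this same saddle point, and what reaction energy goes with each level? Unless something else is named, an energy here is an electronic energy at B3LYP-D3(BJ)/def2-SVP in the gas phase and a barrier is counted from the separated molecules. The geometry's own level gives a barrier that comes to 11.8 kcal/mol above the separated molecules, in electronic energy at B3LYP-D3(BJ)/def2-SVP in the gas phase. For a second basis set, the same geometries give a barrier that comes to 13.0 kcal/mol above the separated molecules, in electronic energy at B3LYP-D3(BJ)/def2-TZVP//B3LYP-D3(BJ)/def2-SVP in the gas phase. For a second functional on the original basis set, the same geometries give a barrier that comes to 16.2 kcal/mol above the separated molecules, in electronic energy at ωB97X-D/def2-SVP//B3LYP-D3(BJ)/def2-SVP in the gas phase.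

Now the two sides of the step. The geometry's own level gives a reaction energy of -25.3 kcal/mol between the separate, relaxed molecules of the two sides, in electronic energy at B3LYP-D3(BJ)/def2-SVP in the gas phase. The second basis set brings a reaction energy of -31.5 kcal/mol between the separate, relaxed molecules of the two sides, in electronic energy at B3LYP-D3(BJ)/def2-TZVP//B3LYP-D3(BJ)/def2-SVP in the gas phase. The second functional brings a reaction energy of -24.6 kcal/mol between the separate, relaxed molecules of the two sides, in electronic energy at ωB97X-D/def2-SVP//B3LYP-D3(BJ)/def2-SVP in the gas phase.

The barrier shifts come next, in the same order of levels. For the second basis set, with B3LYP-D3(BJ)/def2-SVP as the reference, B3LYP-D3(BJ)/def2-TZVP//B3LYP-D3(BJ)/def2-SVP gives a barrier, counted from the separated molecules, that is 1.2 kcal/mol higher, in electronic energy in the gas phase. For the second functional, with B3LYP-D3(BJ)/def2-SVP as the reference, ωB97X-D/def2-SVP//B3LYP-D3(BJ)/def2-SVP gives a barrier, counted from the separated molecules, that is 4.4 kcal/mol higher, in electronic energy in the gas phase.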